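`FC(F)(F)[C:1](/[CH:6]=[CH:8]/CCC[CH:2]=[CH2:9])=[CH2:7]`

The trifluoromethyl group sits on C1. That is where I start. C1 also carries the methylene end C7 through a double bond, and it is joined to C6. C6 is double-bonded to C8, so C7, C1, C6 and C8 make up a diene. From C8 a chain of three methylene groups runs to C2. C2 is double-bonded to the terminal C9, a plain alkene with no group of its own.

Now the whole step as drawn: `FC(F)(F)[C:1](/[CH:6]=[CH:8]/CCC[CH:2]=[CH2:9])=[CH2:7]>>FC(F)(F)[C:1]1=[CH:6][C@H:8]2CCC[C@H:2]2[CH2:9][CH2:7]1`. Two bonds form, C8-C2 and C7-C9. C6-C1 rises to a double bond. C8-C6, C1-C7 and C2-C9 each drop to a single bond. The product has a five-membered ring fused to a six-membered ring. At the saddle point the ring fusion is cis.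

The step drawn here, read from left to right, is an intramolecular Diels-Alder reaction.

What would one expect from these structures? The forecaster reasoned that the trifluoromethyl group would help only weakly with so plain an alkene. It thought the barrier would be set mainly by the short tether and by the cost of bringing two pi systems together. It expected an ordinary value for such a partner. The forecaster reasoned that the short tether should bring C8 and C2 into contact ahead of the other pair. It also thought that the trifluoromethyl group would make C7 the more electron-poor end, which would favour C7-C9. The forecaster judged that the tether would count for more, so C8-C2 should form ahead of C7-C9. The forecaster concluded that the transition state should be central and that the path should run in a single stage.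

Now I walk the path. The setting, unless another is named: electronic energy, B3LYP-D3(BJ)/def2-SVP, the gas phase, with a barrier measured from the minimum at the reactant end of the path. The charges are IAO charges and the bond orders are of Wiberg's kind, in the IAO basis.

I watch C8-C2 and C7-C9. At 3% of the stretch of the path in which the bonds change, the electronic energy at B3LYP-D3(BJ)/def2-SVP in the gas phase is 7.6 kcal/mol above the minimum at the reactant end of the path, with C8-C2 at 2.74 Å (bond order 0.05), C7-C9 at 2.67 Å (0.07).

Where does the transition state lie? The transition state is reached at 44% of the stretch of the path in which the bonds change. The blind forecast that the transition state would be central does not hold: judged by how far the bond changes have come at the transition state, 35% on average (under 40% early, over 60% late), the transition state is early; the per cent of the stretch says where it lies on the way, which is another measure.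

How high is the saddle point? The calculation reports a barrier that comes to 22.4 kcal/mol in electronic energy above the minimum at the reactant end of the path at ωB97M-V/def2-TZVP//B3LYP-D3(BJ)/def2-SVP in the gas phase. Beside it stands a barrier that comes to 17.3 kcal/mol in electronic energy above the minimum at the reactant end of the path at B3LYP-D3(BJ)/def2-SVP in the gas phase. The blind forecast of 24.0 kcal/mol for the barrier in electronic energy above the minimum at the reactant end of the path at B3LYP-D3(BJ)/def2-SVP in the gas phase lies 6.7 kcal/mol over the calculated value.

I check each new bond in turn. C8-C2 is half changed at 57% of the stretch of the path in which the bonds change. C7-C9 is half changed at 49% of that stretch. As to the sequence, the blind forecast that C8-C2 would change before C7-C9 along the path has the numbers leaning against it: they put C7-C9 ahead, though not by enough on every measure for a firm call. The forecast that the path would run in one stage holds: along the path the bonds change in one stage.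

I stay with C8-C2 and C7-C9 on the far side of the saddle point. At 75% of the stretch of the path in which the bonds change, the electronic energy at B3LYP-D3(BJ)/def2-SVP in the gas phase is 2.4 kcal/mol below the minimum at the reactant end of the path, with C8-C2 at 2.06 Å (bond order 0.72), C7-C9 at 1.76 Å (0.88).

The path goes on beyond the point at 75% of that stretch: the energy there is still 38.0 kcal/mol above the minimum at the product end of the path. The calculation gives a reaction energy of -40.4 kcal/mol in electronic energy between the minima at the two ends of the path at B3LYP-D3(BJ)/def2-SVP in the gas phase.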